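`C[C:5](=O)[C@@:7]1(C)[CH:4]=[CH:1][C:8](c2ccco2)=[CH:6]1`

Bonds to make and break: C5-C6 forms and C5-C7 breaks, in `C[C:5](=O)[C@@:7]1(C)[CH:4]=[CH:1][C:8](c2ccco2)=[CH:6]1>>C[C:5](=O)[C@H:6]1[C:7](C)=[CH:4][CH:1]=[C:8]1c1ccco1`.

As drawn, from left to right, this step is a [1,5]-sigmatropic shift of an acyl group around a cyclopentadiene ring.

The reactant is a cyclopentadiene, a five-membered carbon ring running C7, C4, C1, C8, C6 and back to C7. C7 is the one saturated ring atom. It bears a methyl group and an acetyl group, and the acetyl group is attached through its carbonyl carbon, C5. With its two ring neighbours, C4 and C6, that gives C7 four different substituents, and it is a stereocentre as drawn. The ring's two double bonds are C1-C4 and C6-C8, and C8-C1 is the single bond between them. C4, C1 and C6 each bear one hydrogen. C8 bears a furan ring, attached through the furan carbon next to the furan oxygen.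

C5 starts on C7 and ends on C6, the ring neighbour of C7 that bears a hydrogen. The acetyl group stays intact: C5 keeps its oxygen and its methyl group. The ring's double bonds change places as well. C7-C4 rises to a double bond, and C8-C1 rises to a double bond. C6-C8 drops to a single bond, and C1-C4 drops to a single bond. No bond of the furan ring changes.

The product is again a cyclopentadiene, with C5-C6 as its new bond. C6 is now the saturated ring atom and the stereocentre, bearing the acetyl group and its hydrogen. C7 is now a doubly bonded ring carbon that bears the methyl group alone.

Gas phase, electronic energies, barriers from the reactant at its lowest located minimum; the geometries come from B3LYP-D3(BJ)/def2-SVP.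

At B3LYP-D3(BJ)/def2-SVP this step's barrier is 18.3 kcal/mol, at B3LYP-D3(BJ)/def2-TZVP 18.9 kcal/mol: a move by +0.6 kcal/mol.

That move has a median of +0.3 kcal/mol in its class (60 steps computed alike) and runs from -0.4 kcal/mol to +1.1 kcal/mol in eight of ten: this step lies inside that span.

Between B3LYP-D3(BJ)/def2-SVP and B3LYP-D3(BJ)/def2-TZVP the class's median move is small, +0.3 kcal/mol: on a next step of this class computed alike it is the allowance that counts: 0.8 kcal/mol around the barrier at B3LYP-D3(BJ)/def2-SVP with the median added, as in eight of ten or more of these steps.

For this step the sum is 18.6 kcal/mol and the barrier at B3LYP-D3(BJ)/def2-TZVP 18.9 kcal/mol: 0.3 kcal/mol apart, within the allowance.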